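`C[C@@H](c1cccc([N+](=O)[O-])c1)[CH:3]=[O+:9][BH3-:4]`

How high is the barrier of the step below, and which number does that word stand for?

H4-C3 forms in this step. B4-H4 breaks in it. The reaction as drawn is `C[C@@H](c1cccc([N+](=O)[O-])c1)[CH:3]=[O+:9][BH3-:4]>>C[C@@H](c1cccc([N+](=O)[O-])c1)[CH2:3][O:9][BH2:4]`. The step drawn here, read from left to right, is a hydride shift from boron to carbon in the Lewis adduct of a borane and a carbonyl compound. As drawn on the left, O9 carries a formal positive charge, B4 carries a formal negative charge, and H4 is bonded to B4. On the right both formal charges are gone, the former H4 is bonded to C3, and C3-O9 drops to a single bond. O9 stays bonded to B4 at both ends. The carbon next to C3 bears a methyl group and the nitrophenyl ring, and these stand as drawn on both sides.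

How high does the saddle point between these two ends stand? How far does that height move when the kind of energy changes, when the level of theory changes, and when the medium changes?

Energies are given in electronic energy at ωB97M-V/def2-TZVP//B3LYP-D3(BJ)/def2-SVP in the gas phase, unless something else is named, and a barrier is counted from the reactant at its lowest located minimum. For this step the calculation finds a barrier in electronic energy above the reactant at its lowest located minimum at ωB97M-V/def2-TZVP//B3LYP-D3(BJ)/def2-SVP in the gas phase that comes to 14.2 kcal/mol. That is the bare electronic energy, and the further kinds of energy come one at a time.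

With the zero-point energy in the count, the same saddle point shows a barrier in electronic energy with zero-point energy above the reactant at its lowest located minimum at ωB97M-V/def2-TZVP//B3LYP-D3(BJ)/def2-SVP in the gas phase that comes to 13.4 kcal/mol. The enthalpy brings a barrier in enthalpy above the reactant at its lowest located minimum at ωB97M-V/def2-TZVP//B3LYP-D3(BJ)/def2-SVP in the gas phase that comes to 13.1 kcal/mol. Free energy comes next, and the harmonic treatment gives a barrier in free energy (harmonic, 1 atm) above the reactant at its lowest located minimum at ωB97M-V/def2-TZVP//B3LYP-D3(BJ)/def2-SVP in the gas phase that comes to 13.7 kcal/mol. Treating the low modes after Grimme gives a barrier in free energy (low modes after Grimme, 1 atm) above the reactant at its lowest located minimum at ωB97M-V/def2-TZVP//B3LYP-D3(BJ)/def2-SVP in the gas phase that comes to 13.7 kcal/mol. The standard state of a free energy for a dissolved species is the fixed concentration to which its value refers. Under that changed standard state, the harmonic treatment gives a barrier in free energy (harmonic, 1 M) above the reactant at its lowest located minimum at ωB97M-V/def2-TZVP//B3LYP-D3(BJ)/def2-SVP in the gas phase that comes to 13.7 kcal/mol. The treatment after Grimme gives a barrier in free energy (low modes after Grimme, 1 M) above the reactant at its lowest located minimum at ωB97M-V/def2-TZVP//B3LYP-D3(BJ)/def2-SVP in the gas phase that comes to 13.7 kcal/mol.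

The level of theory is the next question, with the structures left alone. Keeping the structures of the saddle point and of the minima on both sides as B3LYP-D3(BJ)/def2-SVP gave them, the barrier in electronic energy above the reactant at its lowest located minimum in the gas phase is 15.8 kcal/mol at B3LYP-D3(BJ)/def2-SVP, 14.9 kcal/mol at B3LYP-D3(BJ)/def2-TZVP, 14.0 kcal/mol at M06-2X/6-311+G(d,p), 14.5 kcal/mol at ωB97X-D/def2-TZVP and 14.2 kcal/mol at ωB97M-V/def2-TZVP. Each of these levels can also be read against the level of the geometries, one at a time. One comparison stays within a single functional: set against B3LYP-D3(BJ)/def2-SVP, B3LYP-D3(BJ)/def2-TZVP//B3LYP-D3(BJ)/def2-SVP moves the barrier, counted from the reactant at its lowest located minimum, by 0.9 kcal/mol, which counts as about the same, both in electronic energy in the gas phase. A second brings in another functional: set against B3LYP-D3(BJ)/def2-SVP, M06-2X/6-311+G(d,p)//B3LYP-D3(BJ)/def2-SVP lowers the barrier, counted from the reactant at its lowest located minimum, by 1.8 kcal/mol, both in electronic energy in the gas phase. A third does so too: set against B3LYP-D3(BJ)/def2-SVP, ωB97X-D/def2-TZVP//B3LYP-D3(BJ)/def2-SVP lowers the barrier, counted from the reactant at its lowest located minimum, by 1.3 kcal/mol, both in electronic energy in the gas phase.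

The medium comes last, with two continuum models for each of two solvents. Going from the gas phase to a conductor-like polarizable continuum model of acetonitrile at B3LYP-D3(BJ)/def2-SVP, in electronic energy, raises the barrier, counted from the reactant at its lowest located minimum, by 3.6 kcal/mol, and going from the gas phase to the SMD (solvation model based on density) continuum model of acetonitrile at B3LYP-D3(BJ)/def2-SVP, in electronic energy, raises the barrier, counted from the reactant at its lowest located minimum, by 4.0 kcal/mol. The second solvent is treated in the same two ways. Going from the gas phase to a conductor-like polarizable continuum model of toluene at B3LYP-D3(BJ)/def2-SVP, in electronic energy, raises the barrier, counted from the reactant at its lowest located minimum, by 2.0 kcal/mol, and going from the gas phase to the SMD (solvation model based on density) continuum model of toluene at B3LYP-D3(BJ)/def2-SVP, in electronic energy, raises the barrier, counted from the reactant at its lowest located minimum, by 1.7 kcal/mol.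

Where does the step lead? The step shows a reaction energy of -39.3 kcal/mol in electronic energy between the minima at the two ends of the path at B3LYP-D3(BJ)/def2-SVP in the gas phase. It has a reaction energy of -39.8 kcal/mol in electronic energy between the minima at the two ends of the path at ωB97M-V/def2-TZVP//B3LYP-D3(BJ)/def2-SVP in the gas phase.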